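`CCNC(=O)Nc1sc2ccncc2c1C(=O)N1CCN(C2C[CH2:5][N:1]([C:6](=[O:2])[C:4](C)(C(F)(F)F)[CH3:3])[CH2:7]C2)CC1`

I look first at the groups beside the moving part. N1 carries C5 and C7, two methylenes of a piperidine ring, and it carries C6, a carbonyl carbon with O2 on it. C6 is bonded to C4. C4 holds C3, a second methyl and a trifluoromethyl group. I go round the ring and find a piperazine at the far position, and beyond that a fused ring system that I leave aside. Here is the whole molecule.

`CCNC(=O)Nc1sc2ccncc2c1C(=O)N1CCN(C2C[CH2:5][N:1]([C:6](=[O:2])[C:4](C)(C(F)(F)F)[CH3:3])[CH2:7]C2)CC1`

The moving part is C6-N1. The step is a turn around the carbon-nitrogen bond in a tertiary amide. Every figure below has one origin. Structures and energies were obtained with OrbMol v2 (a neural network potential).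

The forecaster had the drawing, the type of step and a note on the start, and no number. It reasoned that the ring around N1 was almost symmetric, with its only substituent at the far position, so the two ends ought to lie level in energy. It took an ordinary tertiary amide as the reference and then looked at C4, fully substituted and pressing against whichever ring methylene lay syn to it. That pressure, it judged, already strained the starting form and eased on turning, which brought the barrier down. The electron-pulling trifluoromethyl group made C6 demand more from the nitrogen and pushed back a little, but it held that the bulk won. At the saddle it pictured N1 pyramidalised and out of conjugation, with C6-N1 stretched toward a single bond and kept long by crowding and the electron-poor acyl carbon. It also saw C6-O2 tightening as the carbonyl regained double-bond character.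

I turn now to the calculation. OrbMol v2 was trained to match ωB97M-V in def2-TZVPD. I fix the zero before I read any energy. The zero is the starting minimum, in gas-phase electronic energy. The path begins with a climb of 4.7 kcal/mol to the saddle point. A single initial conformer stands behind the barrier. For the barrier the guess stood at 12.0 kcal/mol, 7.3 kcal/mol too high.

I look at the two ends next. The end minus the start comes to -0.6 kcal/mol, and the two count as level. C5 and C7 are alike in the drawing, so any gap between the ends comes from the shape of the rest. The side of O2 is held by C5 in the first minimum and by C7 in the second minimum.

Now I walk the atoms, starting at the moving bond. C6-N1 is 1.38 Å in the first minimum, 1.43 Å at the transition state and 1.37 Å in the second minimum. On the axis at the transition state the forecaster gave 1.45 Å, which is 0.02 Å too long.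

I track the turn through two torsions. The torsion angle O2-C6-N1-C5 reads 61° at the saddle point, against about 10° in the first minimum and about 145° in the second minimum. In the first minimum the torsion angle O2-C6-N1-C7 is about -135°, at the transition state -62°, in the second minimum about -5°. At the transition state both groups on N1 lean toward O2, one on each face of the carbonyl plane.

I count the angles next. The sum of the three bond angles at N1 reads about 330° at the saddle point, against 351° in the first minimum and 355° in the second minimum. Then I check the carbonyl. C6-O2 stands at 1.20 Å in the transition structure, against 1.22 Å in the first minimum and 1.22 Å in the second minimum. I step out to the acyl side. C6-C4 comes to 1.54 Å at the saddle, against 1.56 Å in the first minimum and 1.56 Å in the second minimum. One dihedral still needs reading. The dihedral angle N1-C6-C4-C3 reads -175° in the transition state, against about -135° in the first minimum and about 135° in the second minimum. A turn about C6-C4 comes with the motion.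

I end on the scope. Just one of the two ways over the top was followed.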